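Which bonds have to be made and broken in `C[S:2][O:7][CH2:9][C:3]#[C:8]c1cccc(C#N)c1>>C[S@:2](=[O:7])[C:8](c1cccc(C#N)c1)=[C:3]=[CH2:9]`? As drawn, from left to right, this step is a [2,3]-sigmatropic rearrangement of a propargylic sulfenate to an allenyl sulfoxide. You need one new bond, C8-S2, and you lose one, C9-O7. What do you have on the left? S2 carries a methyl group and is singly bonded to O7, and O7 is joined to the methylene carbon C9. C9 is bonded to the alkyne carbon C3, and C3 is triple-bonded to C8. C8 carries a benzene ring, with a cyano group meta to that attachment. What do you have on the right? An allene, with C3 at its centre, a methylene end at C9, and C8 at the other end. C8 holds the benzene ring and the new bond to S2. S2 is now the sulfur of a sulfoxide, bonded to the methyl group, O7 and C8, and the drawing gives it a defined configuration. What happens to the bonds between the reacting atoms that are neither new nor lost? C3-C9 rises to a double bond. O7-S2 rises to a double bond. C8-C3 drops to a double bond. The geometries come from B3LYP-D3(BJ)/def2-SVP and stay the same at both levels; all energies are electronic energies in the gas phase; by reaction energy is meant the difference between the reactant and the product, each at its lowest located minimum. This step's reaction energy is 5.9 kcal/mol at B3LYP-D3(BJ)/def2-SVP and -5.9 kcal/mol at B3LYP-D3(BJ)/def2-TZVP, a shift of -11.8 kcal/mol; the two levels give the reaction energy opposite signs. In this class, with 89 steps counted, the same change of level shifts the reaction energy by -11.8 kcal/mol in the median, by -12.8 kcal/mol to -11.3 kcal/mol in eight of ten; this step, one of those counted, lies inside that span. On a further step of the class, take 11.8 kcal/mol off its reaction energy at B3LYP-D3(BJ)/def2-SVP to estimate the one at B3LYP-D3(BJ)/def2-TZVP, with a margin of 1.0 kcal/mol, as far as that span reaches from the median; such a margin covers the move from one level to the other and says nothing of the error left at the second. Worked on this step, 5.9 kcal/mol less 11.8 kcal/mol makes -5.9 kcal/mol: the value at B3LYP-D3(BJ)/def2-TZVP, to the tenth.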